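The reaction is `CCO[C:9](C)=[CH2:3].C[C:6](=[O:7])[O:1][OH:5]>>CCO[C@:9]1(C)[CH2:3][O:5]1.C[C:6]([OH:7])=[O:1]`. In the alkene `[CH2:3]=[C:9](C)OCC` the carbon C9 bears an ethoxy group and a methyl group, while C3 is an unsubstituted methylene end. In the peracid `C[C:6](=[O:7])[O:1][OH:5]` the oxygen O5 carries the hydrogen H5 and is joined through O1 to the carbonyl carbon C6, whose other oxygen is O7. The products are `CCO[C@:9]1(C)[CH2:3][O:5]1`, which holds a three-membered ring, and `C[C:6](=[O:1])[OH:7]`. To get there, C3-O5 forms and C9-O5 forms, O5-O1 breaks, O5-H5 breaks, and H5-O7 forms. The double bonds C3-C9 and C6-O7 drop to single bonds, and C6-O1 rises to a double bond.

From the structures the forecaster reasoned that the ethoxy group on C9 should make the double bond a strong nucleophile toward O5. The forecaster expected the barrier to be brought down by this donation. It reasoned that the step should release a good deal of energy, since carbon-oxygen bonds and an acid would replace a fragile oxygen-oxygen bond. The forecaster concluded that the transition state should therefore come early. The forecaster argued that O5-O1 would stretch first, because its cleavage was thought to push O5 toward the alkene. It thought that H5 would stay on O5 at the saddle point and would move to O7 only afterwards. The forecaster pictured a path that would run in two stages over a single barrier, oxygen transfer and then proton relay.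

Two conventions are needed for what comes next. For the energies, barriers are counted from the complex of the two partners; unless something else is named they are given in electronic energy, in the gas phase, at B3LYP-D3(BJ)/def2-SVP. For the bonds, the bond orders are of Wiberg's kind, in the IAO basis.

The walk along the path starts at the reactant end, where the thing to look at is how O5 stands to the two alkene carbons and how H5 stands to O7: at 1% of the stretch of the path in which the bonds change the electronic energy at B3LYP-D3(BJ)/def2-SVP in the gas phase is 9.8 kcal/mol above the complex of the two partners, with C3-O5 at 2.37 Å (bond order 0.07), C9-O5 at 2.67 Å (0.03), H5-O7 at 1.76 Å (0.09), O5-H5 at 0.99 Å (0.75), O5-O1 at 1.51 Å (0.88).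

Where does the saddle point lie on this stretch? In the calculation, the transition state comes at 23% of the stretch of the path in which the bonds change. The climb to it comes out as a barrier of 16.6 kcal/mol in electronic energy above the complex of the two partners at B3LYP-D3(BJ)/def2-SVP in the gas phase. On the same geometries the second method yields a barrier of 25.6 kcal/mol in electronic energy above the complex of the two partners at ωB97M-V/def2-TZVP//B3LYP-D3(BJ)/def2-SVP in the gas phase. On the height of the climb, the blind forecast of 11.0 kcal/mol for the barrier in electronic energy above the complex of the two partners at B3LYP-D3(BJ)/def2-SVP in the gas phase came out 5.6 kcal/mol too low. The blind forecast that the transition state would be early holds: judged by how far the bond changes have come, the transition state is early.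

Which of the changing bonds have moved at the saddle point? For the peroxide bond and the proton, at the transition state, O5-H5 is less advanced than O5-O1. For the two carbon-oxygen bonds, at the transition state, C9-O5 is less advanced than C3-O5.

Beyond the saddle point the atom to watch is H5, between O5 and O7, and with it the distance from O5 to C9. The computed path passes through the following arrangement: at 75% of the stretch of the path in which the bonds change the electronic energy at B3LYP-D3(BJ)/def2-SVP in the gas phase is 16.3 kcal/mol below the complex of the two partners, with C3-O5 at 1.39 Å (bond order 1.00), C9-O5 at 2.06 Å (0.40), H5-O7 at 1.10 Å (0.59), O5-H5 at 1.41 Å (0.27), O5-O1 at 2.40 Å (0.02).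

The two bonds to H5 can be placed against each other: along the path H5-O7 and O5-H5 change together. Concerning the sequence of peroxide cleavage and proton transfer, the blind forecast that O5-O1 would change before O5-H5 along the path holds: along the path O5-O1 changes before O5-H5. As for the form of the path as a whole, the forecast that the path would run in two stages does not hold: the path runs in one stage.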